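The forecaster's first thought, on seeing `OC[C@H]1CCOC1`, would be that both hydrogens leave from a single carbon. Let us draw it out so that we all look at the same atoms. The labelled reaction is `OC[C@H]1CC[O:2][CH2:8]1>>[H][H].OC[C@H]1CC[O+:2]=[C-:8]1`. C8 is the ring methylene that stands between the ring oxygen O2 and the stereogenic carbon, and it carries H8a and H8b. As drawn, C8-H8a breaks, C8-H8b breaks, and H8a-H8b forms. The three reacting atoms close a ring of three at the saddle point. The products are `[H][H]` and `OC[C@@H]1[C-:8]=[O+:2]CC1`, in which C8 has only two neighbours, with a formal negative charge on C8 and a formal positive charge on O2.

Now the reasoning from the structures alone. The forecaster reasoned that the divalent carbon should be supported only by a lone pair of O2. It reasoned that trading two strong bonds to carbon for one bond between the hydrogens would be costly. The forecaster argued that the two hydrogens would have to come close while both were still partly held by carbon, so that the barrier should lie beyond thermal reach. On the geometry, the forecaster pictured two unequal bonds from carbon to hydrogen, with one hydrogen expected to be clearly departed and the other expected to be still partly attached. The hydrogens themselves were expected to stand close to bonding distance. The forecaster concluded that the bond reorganisation would be largely done at the saddle point, and that the transition state would therefore be late.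

We turn to the calculation, and we begin with geometry. On the course of the path, the path runs in one stage. We start from C8-H8a measuring 1.11 Å at the reactant end of the path and C8-H8b measuring 1.10 Å. At the saddle point the calculation gives H8a-H8b at 0.99 Å and C8-H8a at 1.88 Å and C8-H8b at 1.25 Å at the transition state. For the two bonds from carbon, C8-H8b at the transition state, 1.25 Å, is shorter than C8-H8a, 1.88 Å. The hydrogen molecule ends with H8a-H8b measuring 0.77 Å at the product end of the path.

Lengths are one measure, and we also want the electronic side. A word on definitions: charges are IAO charges and bond orders are Wiberg bond orders in the IAO basis, at B3LYP-D3(BJ)/def2-SVP. Bond by bond, C8-H8a stands at 51% of its change in bond order at the transition state, and C8-H8b stands at 39% of its change in bond order. For the new bond, H8a-H8b stands at 37% of its change in bond order. On the pair that shares H8b, C8-H8b and H8a-H8b are about equally far along at the transition state. Over the whole set, the three forming and breaking bonds have made 43% of their change in bond order on average at the transition state. The calculation also gives a synchronicity of 0.90 at the transition state. The oxygen is part of this as well, and we find O2-C8 with a bond order of 1.27 at the transition state.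

What of the charges on the two hydrogens? At the start the calculation gives H8a with a charge of 0.11 e at the reactant end of the path and H8b with a charge of 0.12 e. At the saddle point it gives H8a with a charge of -0.13 e at the transition state and H8b with a charge of 0.15 e. The carbon itself shows C8 with a charge of 0.00 e.

Now we need energies, and we fix the convention: what follows is electronic energy at ωB97M-V/def2-TZVP on geometries from B3LYP-D3(BJ)/def2-SVP in the gas phase wherever nothing else is named, with each barrier counted from the minimum at the reactant end of the path. From the calculation, the same saddle point gives a barrier in electronic energy above the minimum at the reactant end of the path in the gas phase of 82.7 kcal/mol at B3LYP-D3(BJ)/def2-SVP, 89.8 kcal/mol at M06-2X/def2-TZVP and 87.1 kcal/mol at ωB97M-V/def2-TZVP. Across the whole step the calculation gives a reaction energy of 68.6 kcal/mol in electronic energy between the minima at the two ends of the path at ωB97M-V/def2-TZVP//B3LYP-D3(BJ)/def2-SVP in the gas phase.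

That leaves the guesses, one at a time. On the height of the climb, the blind forecast of 86.0 kcal/mol for the barrier in electronic energy above the minimum at the reactant end of the path at ωB97M-V/def2-TZVP//B3LYP-D3(BJ)/def2-SVP in the gas phase came out 1.1 kcal/mol too low, which counts as a hit. On the distance between the two hydrogens, the blind forecast of 0.98 Å for H8a-H8b at the transition state came out 0.01 Å too short, which counts as a hit. On the bond to the departing hydrogen, the forecast of 1.50 Å for C8-H8a came out 0.38 Å too short. On where the saddle point stands along the path, the blind forecast that the transition state would be late does not hold: the transition state is central.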